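Read from the drawing `C/[N+:4]([O-:2])=[CH:1]/C#N.C[C:3](C)=[N:6]C1CC1>>C[N:4]1[O:2][C:3](C)(C)[N:6](C2CC2)[C@H:1]1C#N`, C1 carries a hydrogen and a cyano group and is doubly bonded to N4, which bears a methyl group and the formally negative oxygen O2. In the partner, C3 carries two methyl groups and is doubly bonded to N6, which bears a cyclopropyl group. C1-N6 and O2-C3 are the new bonds, and the product holds a five-membered ring of C1, N4, O2, C3 and N6. C1-N4 drops to a single bond, and N6-C3 drops to a single bond. The step drawn here, read from left to right, is a 1,3-dipolar cycloaddition of a nitrone to an imine. At the saddle point the reacting atoms form a ring of five atoms, and the shape is endo.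

How high is the barrier to this saddle point, and how far does the number differ from one level to another? The saddle point and the minima on both sides were optimised at B3LYP-D3(BJ)/def2-SVP; each other level here is a single point on those geometries. The setting, unless another is named: electronic energy, B3LYP-D3(BJ)/def2-SVP, the gas phase, with a barrier measured from the separated molecules. On the optimised structures, the calculation gives a barrier of 10.9 kcal/mol at B3LYP-D3(BJ)/def2-SVP in the gas phase, in electronic energy, above the separated molecules. The single point that removes the dispersion term and keeps the basis set yields a barrier of 21.5 kcal/mol at B3LYP/def2-SVP//B3LYP-D3(BJ)/def2-SVP in the gas phase, in electronic energy, above the separated molecules. With the dispersion term in place and a second basis set, the saddle point stands at a barrier of 11.0 kcal/mol at B3LYP-D3(BJ)/6-31G(d)//B3LYP-D3(BJ)/def2-SVP in the gas phase, in electronic energy, above the separated molecules. A third basis set brings a barrier of 16.2 kcal/mol at B3LYP-D3(BJ)/def2-TZVP//B3LYP-D3(BJ)/def2-SVP in the gas phase, in electronic energy, above the separated molecules. Two further levels change the functional and the basis set at once. One of them yields a barrier of 13.1 kcal/mol at M06-2X/6-311+G(d,p)//B3LYP-D3(BJ)/def2-SVP in the gas phase, in electronic energy, above the separated molecules. The other comes to a barrier of 17.2 kcal/mol at ωB97X-D/def2-TZVP//B3LYP-D3(BJ)/def2-SVP in the gas phase, in electronic energy, above the separated molecules.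

What separates the two sides of the step? The optimised minima have a -20.0 kcal/mol reaction energy at B3LYP-D3(BJ)/def2-SVP in the gas phase, in electronic energy, between the separate, relaxed molecules of the two sides. Removing the dispersion term gives a -9.6 kcal/mol reaction energy at B3LYP/def2-SVP//B3LYP-D3(BJ)/def2-SVP in the gas phase, in electronic energy, between the separate, relaxed molecules of the two sides. The second basis set brings a -20.7 kcal/mol reaction energy at B3LYP-D3(BJ)/6-31G(d)//B3LYP-D3(BJ)/def2-SVP in the gas phase, in electronic energy, between the separate, relaxed molecules of the two sides. The third yields a -12.8 kcal/mol reaction energy at B3LYP-D3(BJ)/def2-TZVP//B3LYP-D3(BJ)/def2-SVP in the gas phase, in electronic energy, between the separate, relaxed molecules of the two sides. The two remaining levels give a -27.6 kcal/mol reaction energy at M06-2X/6-311+G(d,p)//B3LYP-D3(BJ)/def2-SVP in the gas phase, in electronic energy, between the separate, relaxed molecules of the two sides and a -21.7 kcal/mol reaction energy at ωB97X-D/def2-TZVP//B3LYP-D3(BJ)/def2-SVP in the gas phase, in electronic energy, between the separate, relaxed molecules of the two sides.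

How large is each shift of the barrier, counted against the level of the geometry? The dispersion term comes first: at B3LYP-D3(BJ)/def2-SVP, in electronic energy, the D3(BJ) dispersion term lowers the barrier, counted from the separated molecules, by 10.6 kcal/mol. For the second basis set, in electronic energy in the gas phase, the change from B3LYP-D3(BJ)/def2-SVP to B3LYP-D3(BJ)/6-31G(d)//B3LYP-D3(BJ)/def2-SVP moves the barrier, counted from the separated molecules, by 0.1 kcal/mol: the two values count as about the same. For the third, in electronic energy in the gas phase, the change from B3LYP-D3(BJ)/def2-SVP to B3LYP-D3(BJ)/def2-TZVP//B3LYP-D3(BJ)/def2-SVP raises the barrier, counted from the separated molecules, by 5.3 kcal/mol. Of the two remaining levels, the first stands as follows: in electronic energy in the gas phase, the change from B3LYP-D3(BJ)/def2-SVP to M06-2X/6-311+G(d,p)//B3LYP-D3(BJ)/def2-SVP raises the barrier, counted from the separated molecules, by 2.2 kcal/mol. For the other, in electronic energy in the gas phase, the change from B3LYP-D3(BJ)/def2-SVP to ωB97X-D/def2-TZVP//B3LYP-D3(BJ)/def2-SVP raises the barrier, counted from the separated molecules, by 6.3 kcal/mol. Outside that comparison, ωB97M-V/def2-TZVP, which benchmarks usually find more accurate, gives this step a barrier of 13.6 kcal/mol on the same geometries. ωB97M-V/def2-TZVP also gives this step a reaction energy of -26.7 kcal/mol, though it may overshoot there.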